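`C=C/[CH:9]=[N+:1](\C)[CH2-:6].CO[CH:2]=[CH2:4]`

One change only: the group on C2. In the methoxy member the alkene is `[CH2:4]=[CH:2]OC`, with oxygen bonded straight to C2. In the methoxymethyl member it is `[CH2:4]=[CH:2]COC`, with a methylene between C2 and that oxygen. The other molecule is `C=C/C=[N+](/[CH2-])C` in both.

The methoxy reaction as drawn: `C=C/[CH:9]=[N+:1](\C)[CH2-:6].CO[CH:2]=[CH2:4]>>C=C[C@@H:9]1[N:1](C)[CH2:6][C@H:2](OC)[CH2:4]1`. C9-C4 and C6-C2 form, closing a five-membered ring through N1. C9-N1 drops to a single bond, and C4-C2 drops to a single bond. The varied group sits on an atom that gains a bond: C2 is one end of C6-C2.

Open questions. What does moving the oxygen one atom out from C2 do to the barrier? How does each new bond stand at the transition state? Where does each reaction end?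

The level is ωB97M-V/def2-TZVP//B3LYP-D3(BJ)/def2-SVP in the gas phase, the energies are given in electronic energy and a barrier is counted from the separated molecules, unless something else is named. On the barrier, from the methoxy member to the methoxymethyl member the barrier in electronic energy above the separated molecules at ωB97M-V/def2-TZVP//B3LYP-D3(BJ)/def2-SVP in the gas phase goes down by 4.3 kcal/mol, from 3.9 kcal/mol to -0.4 kcal/mol.

Now the two transition states, bond by bond. The bond orders are of Wiberg's kind, in the IAO basis, at B3LYP-D3(BJ)/def2-SVP. The varied group stands on C2. The bond to ask about next is C6-C2. How long is it in each member? C6-C2 at the transition state of the methoxymethyl member, 2.38 Å, is longer than that bond at the transition state of the methoxy member, 2.33 Å. Then C9-C4, on the neighbouring carbon C4: C9-C4 at the transition state of the methoxymethyl member, 2.47 Å, is longer than that bond at the transition state of the methoxy member, 2.43 Å.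

How do the two distances stand within each member? C6-C2 at the transition state of the methoxy member, 2.33 Å, is shorter than C9-C4, 2.43 Å, and C6-C2 at the transition state of the methoxymethyl member, 2.38 Å, is shorter than C9-C4, 2.47 Å. And how far has each bond come? For the methoxymethyl member, C6-C2 and C9-C4 are about equally far along at the transition state of the methoxymethyl member. Setting the members side by side, the two members are about the same in the mean share of their change in bond order that the two forming bonds have made and the synchronicity, all at the transition state. As for the place on the path, the transition state is early in both members.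

Where does each step end? The methoxy member closes to `C=C[C@H]1C[C@@H](OC)CN1C`, the methoxymethyl member to `C=C[C@H]1C[C@@H](COC)CN1C`. The reaction energy in electronic energy between the separate, relaxed molecules of the two sides at ωB97M-V/def2-TZVP//B3LYP-D3(BJ)/def2-SVP in the gas phase for the methoxymethyl member, -71.6 kcal/mol, is lower than that for the methoxy member, -65.8 kcal/mol.

Last, the two barriers again: the barrier in electronic energy above the separated molecules at B3LYP-D3(BJ)/def2-SVP in the gas phase for the methoxy member, 1.7 kcal/mol, is higher than that for the methoxymethyl member, -2.6 kcal/mol.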